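The reactant is a six-membered ring holding one ring oxygen and one ring nitrogen, two neighbouring methylene groups between them, and a carbon-carbon double bond whose nitrogen-side carbon bears a hydroxyl group.

`O[C:9]1=[CH:3]O[CH2:7][CH2:6][NH:1]1>>O/[C:9]([C@@H:3]1O[CH2:7]1)=[NH+:1]/[CH2-:6]`

In the product an epoxide hangs on an open chain that ends in a methylene group drawn with a negative charge, next to a nitrogen drawn with a positive charge. C7-C3 forms and C7-C6 breaks.

In e, and in the order reactant end of the path, transition state, product end, the labelled atoms bear these IAO charges, at B3LYP-D3(BJ)/def2-SVP: C6 -0.15, -0.33, -0.39; C7 -0.04, -0.15, -0.08; C3 -0.12, 0.00, 0.05; C9 0.23, 0.21, 0.11; N1 -0.35, -0.17, -0.10.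

C6 is the ring methylene bonded to nitrogen, and in the product it is the terminal carbon drawn as an anion; the largest shift toward negative charge among the labelled atoms on the way to the transition state is C6's: 0.18 e.

N1 is the ring nitrogen, seated between that methylene and the hydroxyl-bearing carbon, and on the way to the transition state N1 has become more positive by 0.18 e: the largest such shift among the labelled atoms.

Of the whole shift in charge on the labelled atoms the larger part lies before the transition state.

Once more in the order reactant end of the path, transition state, product end, the bonds that change have these Wiberg orders (IAO basis, at B3LYP-D3(BJ)/def2-SVP): C7-C3 0.01, 0.51, 0.96; C7-C6 0.98, 0.37, 0.04; C6-N1 1.01, 1.27, 1.37; C9-C3 1.66, 1.35, 1.04; besides these, C9-N1 goes from a single to a double bond in the drawing.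

The synchronicity at the transition state is 0.89: it is counted only over the bonds that form or break (C7-C3 and C7-C6), not over those that only change their order, and 1 would mean that all of them have gone through the same share of their change in bond order.

Added up over the changing bonds that end at one atom, the Wiberg orders at the reactant end of the path, at the transition state and at the product end come to: C6 (C7-C6 and C6-N1): 1.99, 1.64, 1.41, at the transition state neither lowest nor highest by as much as 0.10.

For the step that opens the six-membered ring at C7-C6 and closes the epoxide at C7-C3, the calculation gives a barrier in electronic energy above the minimum at the reactant end of the path at ωB97M-V/def2-TZVP//B3LYP-D3(BJ)/def2-SVP in the gas phase that comes to 91.8 kcal/mol.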